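Student: How far can anyone get with this ring closure from the structures alone, with no calculation at hand?

Tutor: Start with what the forecaster had in front of it. It had no number of the calculation, neither an energy nor a length. What it could see were the two structures, the list of bonds that change, the level, the medium and what was asked. Let us read those structures in the same way.

Partner A is `C[C:9](=[C:8]=O)C(C)C`, which bears C8 and C9, and partner B is `COC(=O)[CH:3]=[O:5]`, which bears C3 and O5. In partner A, C8 stands between the oxygen and C9, with a double bond to each, and C9 carries a methyl and an isopropyl group. In partner B, C3 carries the ester group and a double bond to O5. Two bonds form, C9-C3 and C8-O5. C9-C8 drops to a single bond, and C3-O5 drops to a single bond. The product as drawn is a four-membered lactone, with the ester group on one ring carbon and the methyl and isopropyl groups on the next.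

The forecaster reasoned that C8 should be strongly electrophilic and open to a lone pair of O5. It also expected the ester group to make C3 unusually electrophilic and O5 a weaker nucleophile, so that the carbon-carbon bond should catch up with the carbon-oxygen bond more than for a simple aldehyde. The forecaster thought that the methyl and isopropyl groups should raise the nucleophilicity of C9. The forecaster argued that building a four-membered ring from two neutral closed-shell molecules should carry an entropic cost, and it expected that cost to show in the barrier. The forecaster concluded that C8-O5 should be the shorter of the two forming bonds at the transition state, with C9-C3 longer. The forecaster pictured that structure as lying roughly midway between the separated partners and the lactone.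

Now the calculation. What follows is free energy (harmonic, 1 M) at ωB97X-D/def2-SVP on geometries from B3LYP-D3(BJ)/def2-SVP in the gas phase wherever nothing else is named, with each barrier counted from the separated molecules. The path runs in one stage, and the saddle point has a single imaginary frequency of 503i cm-1. Counted in electronic energy, the calculation has a barrier of 18.4 kcal/mol in electronic energy above the separated molecules at B3LYP-D3(BJ)/def2-SVP in the gas phase. The free-energy count gives a barrier of 35.7 kcal/mol in free energy (harmonic, 1 M) above the separated molecules at ωB97X-D/def2-SVP//B3LYP-D3(BJ)/def2-SVP in the gas phase. The blind forecast of 32.0 kcal/mol for the barrier in free energy (harmonic, 1 M) above the separated molecules at ωB97X-D/def2-SVP//B3LYP-D3(BJ)/def2-SVP in the gas phase was 3.7 kcal/mol too low. For the step from end to end, the calculation has a reaction energy in free energy (harmonic, 1 M) between the separate, relaxed molecules of the two sides at ωB97X-D/def2-SVP//B3LYP-D3(BJ)/def2-SVP in the gas phase that comes to -28.5 kcal/mol.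

Next comes the geometry of the saddle point. For the carbon-carbon bond, the optimised structure has a C9-C3 distance of 2.20 Å at the transition state. The forecast of 2.05 Å for C9-C3 was 0.15 Å too short, which counts as a hit. For the carbon-oxygen bond, the calculation has a C8-O5 distance of 1.99 Å. The forecast of 1.85 Å for C8-O5 was 0.14 Å too short, which counts as a hit. The finished lactone comes with a C9-C3 distance of 1.57 Å at the product end of the path and a C8-O5 distance of 1.37 Å.

What does it cost the partners to reach the shape of the saddle point? The electronic distortion energy of partner A at B3LYP-D3(BJ)/def2-SVP in the gas phase, 20.6 kcal/mol, is larger than that of partner B, 7.4 kcal/mol. The same saddle point has an electronic interaction energy of -9.7 kcal/mol between the two distorted partners at the transition state at B3LYP-D3(BJ)/def2-SVP in the gas phase. On the orbital side, the gap from the HOMO of partner B to the LUMO of partner A at B3LYP-D3(BJ)/def2-SVP, 6.6 eV, is larger than the gap from the HOMO of partner A to the LUMO of partner B at B3LYP-D3(BJ)/def2-SVP, 3.4 eV.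

Charge and bond order need a word of definition here: the charges are IAO charges and the bond orders are of Wiberg's kind, in the IAO basis, at B3LYP-D3(BJ)/def2-SVP. Partner A has given up 0.21 e of charge at the transition state, and partner B has taken up 0.21 e of charge at the transition state. For the forming bonds, the saddle point has C9-C3 with a bond order of 0.35 at the transition state and C8-O5 with a bond order of 0.30. The two bonds drawn double in the partners stand with C9-C8 with a bond order of 1.30 and C3-O5 with a bond order of 1.42. C9-C3 has covered 35% of the way to its product bond order, and C8-O5 has covered 28% of the way to its product bond order. The two forming bonds have made 31% of their change in bond order on average, and the calculation has a synchronicity of 0.90 at the transition state. The blind forecast that the transition state would be central does not hold: the transition state is early.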